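How much of the new ring bond actually exists at the top of the climb? Here is the step: `C/[N:9]=[C:2](\C1OCCO1)[N-:6][N+:4]#[C:7]c1ccccc1>>C[n:9]1[c:2](C2OCCO2)[n:6][n:4][c:7]1-c1ccccc1`. The step drawn here, read from left to right, is a ring closure of an N-imidoyl nitrile imine to a 4H-1,2,4-triazole.

Read the left side atom by atom. N9 carries the methyl group and has a double bond to C2. C2 carries the dioxolane ring and is bonded to N6, which bears the formal negative charge. N6 is bonded to N4, which bears the formal positive charge, and N4 has a triple bond to C7. C7 carries the phenyl ring. The open chain on the left becomes a ring of five atoms on the right.

Which bond forms? C7-N9 joins the two ends of the chain. The bonds N6-C2, C7-N4 and C2-N9 all lie in the new ring as well. Do these neighbours shift while the new bond is still forming? Do the two closing atoms change their charges on the way up? Is there an intermediate, or one single climb? And how high is it?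

Start with the distance. The optimised saddle point has a C7-N9 distance of 2.51 Å at the transition state, and the path ends with a C7-N9 distance of 1.38 Å at the product end of the path.

How much bond does that distance hold? For this question and the next ones, charges are IAO charges and bond orders are Wiberg bond orders in the IAO basis, at B3LYP-D3(BJ)/def2-SVP. C7-N9 has made 11% of its change in bond order at the transition state, and the calculation gives a bond order of 0.17 for C7-N9. Now the neighbours: the same structure has a bond order of 1.16 for N6-C2, a bond order of 2.21 for C7-N4 and a bond order of 1.72 for C2-N9.

What about the closing atoms? C7 goes with a charge of 0.09 e on C7 at the reactant end of the path and a charge of 0.15 e on C7 at the transition state. N9 goes with a charge of -0.36 e on N9 at the reactant end of the path and a charge of -0.34 e on N9 at the transition state.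

Where does this saddle point lie between the two ends? The transition state is early. Is there a stop on the way? The path runs in one stage.

Now the energies. Here the level is ωB97M-V/def2-TZVP//B3LYP-D3(BJ)/def2-SVP in the gas phase, energies are told in electronic energy and a barrier is measured from the minimum at the reactant end of the path, save where something else is named. How high is the climb? The step has a barrier that comes to 3.4 kcal/mol in electronic energy above the minimum at the reactant end of the path at ωB97M-V/def2-TZVP//B3LYP-D3(BJ)/def2-SVP in the gas phase. And where does the step end? The triazole ring closes with a reaction energy of -64.2 kcal/mol in electronic energy between the minima at the two ends of the path at ωB97M-V/def2-TZVP//B3LYP-D3(BJ)/def2-SVP in the gas phase.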